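How far along its path does the saddle point of the step `C[Se@:2]([CH2:4][CH3:1])=[O:9]>>[CH2:1]=[CH2:4].C[Se:2][OH:9]` lie, how does that position go with the reaction energy, within the class of the step and from class to class, and does this step go with its class?

H1-O9 has to be made, and H1-C1 and C4-Se2 have to be broken: one bond forms and two break. Beside these three, C1-C4 rises to a double bond and Se2-O9 drops to a single bond. The reactant is ethyl methyl selenoxide, `CC[Se@@](C)=O`; the products are ethene, `C=C`, and methaneselenenic acid, `C[Se]O`.

As drawn, from left to right, this step is a selenoxide syn elimination.

In the reactant, the selenium atom Se2 carries three groups: the oxygen O9, an ethyl group attached through C4, and a methyl group. That methyl group is not among the reacting atoms, and it stays on Se2 in the product. O9 is terminal in the reactant: it is bonded to Se2 alone and bears no hydrogen. C4 is a methylene carbon between Se2 and C1, and it bears two hydrogens. C1 is the methyl end of the ethyl group, and H1 is one of its three hydrogens. Apart from Se2 on C4, then, the two carbons of the chain carry nothing but hydrogen and each other. No formal charge is drawn on any of the three species.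

Reading the product side atom by atom, the ethyl group leaves as ethene, with C1 and C4 as its two methylene ends. C1 keeps its two remaining hydrogens and C4 keeps both of its own. In the acid, O9 is bonded to Se2 and the former H1, and Se2 is bonded to O9 and the methyl group. H1 thus passes from C1 to O9, while Se2 parts from C4. The atoms concerned run in sequence from O9 through H1, C1 and C4 to Se2 and back to O9, and at the saddle point these five reacting atoms form a ring.

Counted from the minimum at the reactant end of the path, the energies are electronic, at B3LYP-D3(BJ)/def2-SVP in the gas phase; how far a bond has come is measured by the share made of its change in Wiberg bond order from end to end of the path. This step's barrier is 18.9 kcal/mol and its reaction energy -1.3 kcal/mol. The saddle point has H1-O9 at 1.29 Å (bond order 0.40), H1-C1 at 1.33 Å (bond order 0.49) and C4-Se2 at 2.48 Å (bond order 0.46). The 35 steps of its class, computed alike, have a median of 46% for how far the three forming and breaking bonds have come at the saddle point, and eight of ten lie between 44% and 48%; here it is 48% on the mean: this step lies at the upper edge of that span, within a point of its end. Cut in two at their median reaction energy, -6.7 kcal/mol, these steps stand so: the more downhill half has its saddle points at a median of 46%, the other half at 47%: within a point of each other: in this class the two halves do not part; this step is of the less downhill half. Its class beside two others computed alike, in the order of their median reaction energies; each gives that median and the median of how far the bonds have come at the saddle points: a 1,3-dipolar cycloaddition of an azimine to an alkyne, 298 steps: -50.3 kcal/mol, 30%; this step's class, 35 steps: -6.7 kcal/mol, 46%; an ester pyrolysis (syn elimination of an acid from a carboxylic or carbonic ester), 68 steps: +9.2 kcal/mol, 53%. In this step's class the bonds have come within 2 points of the class's median in eight of ten or more of the steps: so much to allow for on a next step of the class.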